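Both substrates are built on a five-membered ring with two adjacent carbonyl groups, an ester group on the ring and a methyl group on the nitrogen. The step as drawn for the cyclobutyl member is `COC(=O)[C:2]1=[C:9](C2CCC2)[N:4](C)[C:3](=[O:6])[C:5]1=[O:7]>>COC(=O)[C:2](/[C:9](C1CCC1)=[N:4]/C)=[C:5]=[O:7].[C-:3]#[O+:6]`. Ring atom C9 carries the varied group and is doubly bonded to C2, which bears the ester group; N4 carries the methyl group and joins C9 to the carbonyl carbon C3, and C3 is joined to the second carbonyl carbon C5. Two bonds break, N4-C3 and C3-C5, and C3 leaves with O6 as carbon monoxide. In the open chain that remains, N4-C9 rises to a double bond, C2-C9 drops to a single bond and C5-C2 rises to a double bond, which leaves a ketene at C5; in the carbon monoxide, C3-O6 rises to a triple bond.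

The two members differ in one group only: a cyclobutyl group on C9 in one, a trifluoromethyl group on C9 in the other. The group sits on an atom whose own bonds to N4 and C2 change, next to N4, which breaks its bond to C3.

The forecaster reasoned that the lone pair on N4 would push the carbon monoxide out. It expected positive character to gather on N4 and C9 in the transition state. The forecaster argued that a group tolerating neighbouring positive charge would lower the barrier. The cyclobutyl group was expected to ease the push from N4, and the trifluoromethyl group was expected to drain density from C9 and from the N4 lone pair. The forecaster concluded that the cyclobutyl member would have the lower barrier, and it guessed a definite gap to the other member.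

What follows is electronic energy at ωB97M-V/def2-TZVP on geometries from B3LYP-D3(BJ)/def2-SVP in the gas phase wherever nothing else is named, with each barrier counted from the reactant at its lowest located minimum. The blind forecast that the cyclobutyl member would have the lower barrier does not hold: the barrier in electronic energy above the reactant at its lowest located minimum at ωB97M-V/def2-TZVP//B3LYP-D3(BJ)/def2-SVP in the gas phase for the cyclobutyl member, 43.7 kcal/mol, is higher than that for the trifluoromethyl member, 41.1 kcal/mol. As to the size of the difference, the blind forecast of 2.5 kcal/mol for the gap by which the cyclobutyl member would lie below the other, both barriers taken in electronic energy above the reactant at its lowest located minimum at ωB97M-V/def2-TZVP//B3LYP-D3(BJ)/def2-SVP in the gas phase, came out 5.1 kcal/mol too large. In the calculation, the barrier in electronic energy above the reactant at its lowest located minimum at ωB97M-V/def2-TZVP//B3LYP-D3(BJ)/def2-SVP in the gas phase of the cyclobutyl member lies 2.6 kcal/mol above that of the trifluoromethyl member.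

The group on C9 stands next to N4, and the bond to ask about next is N4-C3. By bond order is meant the Wiberg bond order in the IAO basis, at B3LYP-D3(BJ)/def2-SVP. Across the members, the two members are about the same in the N4-C3 distance and the mean share of their change in bond order that the two breaking bonds have made, all at the transition state. The breaking bond on the other side of C3 is C3-C5, and here the optimised structures give separate values: C3-C5 at the transition state of the cyclobutyl member, 2.29 Å, is longer than that bond at the transition state of the trifluoromethyl member, 2.16 Å. How evenly the two breaking bonds change is the next question. Here the synchronicity at the transition state of the cyclobutyl member, 1.00, is larger than that at the transition state of the trifluoromethyl member, 0.93. On the position along the path, the transition state is late in both members. At the end of the path stand the separated products, and there the reaction energy in electronic energy between the separate, relaxed molecules of the two sides at ωB97M-V/def2-TZVP//B3LYP-D3(BJ)/def2-SVP in the gas phase for the trifluoromethyl member, 24.4 kcal/mol, is lower than that for the cyclobutyl member, 29.5 kcal/mol.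

Does the C3-C5 distance at the transition state go along with the barrier here?

In this pair the lower barrier in electronic energy above the reactant at its lowest located minimum at ωB97M-V/def2-TZVP//B3LYP-D3(BJ)/def2-SVP in the gas phase goes with the shorter C3-C5 distance at the transition state.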